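Question: for the step `C[C:7]1=[CH:5][S:9][C@H:4]1F>>C/[C:7]([CH:5]=[S:9])=[CH:4]\F`, what barrier and what reaction energy does one saddle point give at each level of theory, and how far does each barrier stand from the value at the level of its own geometry?

The bond that has to break is S9-C4, the ring bond between sulfur and the carbon that bears fluorine. S9-C5 rises to a double bond, C7-C4 rises to a double bond, and C5-C7 drops to a single bond. The reactant is a four-membered ring of S9, C4, C7 and C5, with the methyl group on C7 and the fluorine on C4. The product is an open chain with a carbon-sulfur double bond at one end and a carbon-carbon double bond bearing fluorine at the other. As drawn, from left to right, this step is a four-electron ring opening of a 2H-thiete.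

The saddle point and the minima on both sides were optimised at B3LYP-D3(BJ)/def2-SVP, and each other level is a single point on those geometries. What does each level give for the barrier? What does each give for the reaction energy? And how large is each shift against the geometry's own level? The setting, unless another is named: electronic energy, B3LYP-D3(BJ)/def2-SVP, the gas phase, with a barrier measured from the reactant at its lowest located minimum.

The ring opening starts from a barrier of 16.3 kcal/mol above the reactant at its lowest located minimum, in electronic energy at B3LYP-D3(BJ)/def2-SVP in the gas phase. The first single point on these structures brings a barrier of 16.4 kcal/mol above the reactant at its lowest located minimum, in electronic energy at B3LYP/def2-SVP//B3LYP-D3(BJ)/def2-SVP in the gas phase. One functional with two basis sets comes next. Its first basis set yields a barrier of 21.0 kcal/mol above the reactant at its lowest located minimum, in electronic energy at M06-2X/6-31G(d)//B3LYP-D3(BJ)/def2-SVP in the gas phase. Its second yields a barrier of 21.9 kcal/mol above the reactant at its lowest located minimum, in electronic energy at M06-2X/6-311+G(d,p)//B3LYP-D3(BJ)/def2-SVP in the gas phase. Two further functionals remain, each with its own basis set. One of them gives a barrier of 21.0 kcal/mol above the reactant at its lowest located minimum, in electronic energy at ωB97X-D/def2-SVP//B3LYP-D3(BJ)/def2-SVP in the gas phase. The other gives a barrier of 22.6 kcal/mol above the reactant at its lowest located minimum, in electronic energy at ωB97M-V/def2-TZVP//B3LYP-D3(BJ)/def2-SVP in the gas phase.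

Now the reaction energies, with the levels in the same order. The geometry's own level yields a reaction energy that comes to -12.8 kcal/mol between the reactant and the product, each at its lowest located minimum, in electronic energy at B3LYP-D3(BJ)/def2-SVP in the gas phase. The first single point brings a reaction energy that comes to -12.4 kcal/mol between the reactant and the product, each at its lowest located minimum, in electronic energy at B3LYP/def2-SVP//B3LYP-D3(BJ)/def2-SVP in the gas phase. For the pair of basis sets there is a reaction energy that comes to -9.5 kcal/mol between the reactant and the product, each at its lowest located minimum, in electronic energy at M06-2X/6-31G(d)//B3LYP-D3(BJ)/def2-SVP in the gas phase. Its partner has a reaction energy that comes to -8.4 kcal/mol between the reactant and the product, each at its lowest located minimum, in electronic energy at M06-2X/6-311+G(d,p)//B3LYP-D3(BJ)/def2-SVP in the gas phase. The two remaining functionals supply, in turn, a reaction energy that comes to -8.3 kcal/mol between the reactant and the product, each at its lowest located minimum, in electronic energy at ωB97X-D/def2-SVP//B3LYP-D3(BJ)/def2-SVP in the gas phase. The last single point supplies a reaction energy that comes to -5.9 kcal/mol between the reactant and the product, each at its lowest located minimum, in electronic energy at ωB97M-V/def2-TZVP//B3LYP-D3(BJ)/def2-SVP in the gas phase.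

That leaves the shifts of the barrier. The dispersion term comes first: at B3LYP-D3(BJ)/def2-SVP, in electronic energy, the D3(BJ) dispersion term moves the barrier, counted from the reactant at its lowest located minimum, by 0.1 kcal/mol: the two values count as about the same. For the pair of basis sets, in electronic energy in the gas phase, the change from B3LYP-D3(BJ)/def2-SVP to M06-2X/6-31G(d)//B3LYP-D3(BJ)/def2-SVP raises the barrier, counted from the reactant at its lowest located minimum, by 4.7 kcal/mol. With the second basis set of that pair, in electronic energy in the gas phase, the change from B3LYP-D3(BJ)/def2-SVP to M06-2X/6-311+G(d,p)//B3LYP-D3(BJ)/def2-SVP raises the barrier, counted from the reactant at its lowest located minimum, by 5.6 kcal/mol. For the first of the two remaining functionals, in electronic energy in the gas phase, the change from B3LYP-D3(BJ)/def2-SVP to ωB97X-D/def2-SVP//B3LYP-D3(BJ)/def2-SVP raises the barrier, counted from the reactant at its lowest located minimum, by 4.7 kcal/mol. For the last single point on these geometries, in electronic energy in the gas phase, the change from B3LYP-D3(BJ)/def2-SVP to ωB97M-V/def2-TZVP//B3LYP-D3(BJ)/def2-SVP raises the barrier, counted from the reactant at its lowest located minimum, by 6.3 kcal/mol.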